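`O=[C:6]1[CH2:1][C@H:3](C(F)(F)F)[CH2:4]1`

The trifluoromethyl group sits on C3 and the carbonyl oxygen on C6 in the reaction as drawn: `O=[C:6]1[CH2:1][C@H:3](C(F)(F)F)[CH2:4]1>>O=[C:6]=[CH2:1].FC(F)(F)[CH:3]=[CH2:4]`. The step drawn here, read from left to right, is a [2+2] cycloreversion of a cyclobutanone to a ketene and an alkene. On the left stands one molecule, the cyclobutanone `O=[C:6]1[CH2:1][CH:3](C(F)(F)F)[CH2:4]1`, whose four-membered ring runs C6, C1, C3, C4 and back to C6. C3 bears one hydrogen besides the trifluoromethyl group, and C1 and C4 are methylene carbons with two hydrogens each. On the right stand two separate molecules. The ketene `[CH2:1]=[C:6]=O` holds C6 and C1, and the alkene `[CH2:4]=[CH:3]C(F)(F)F` holds C3 and C4. Two bonds break: C1-C3 and C4-C6. No bond appears between atoms that were apart in the reactant. C1-C6 rises to a double bond in the ketene, and C3-C4 rises to a double bond in the alkene.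

All energies are electronic energies in the gas phase; the two levels differ in how the energy is computed, not in the structures: the geometries are those of B3LYP-D3(BJ)/def2-SVP; a reaction energy is the difference between the separate, relaxed molecules of the two sides. This step's reaction energy reads 30.4 kcal/mol at B3LYP-D3(BJ)/def2-SVP and 23.2 kcal/mol at B3LYP-D3(BJ)/def2-TZVP; the shift is -7.2 kcal/mol. Over 53 counted steps of this class, the same change of level shifts the reaction energy by -6.6 kcal/mol in the median, by -7.3 kcal/mol to -6.1 kcal/mol in eight of ten; among those counted, this step lies inside that span. For a further step in this class, take 6.6 kcal/mol off its reaction energy at B3LYP-D3(BJ)/def2-SVP to estimate the one at B3LYP-D3(BJ)/def2-TZVP, allowing 0.7 kcal/mol, that span's farthest reach from its median; it is the shift's spread that the margin measures: how near either level comes to the true value is another matter. On this step: 30.4 kcal/mol less 6.6 kcal/mol gives 23.8 kcal/mol; at B3LYP-D3(BJ)/def2-TZVP the calculation gives 23.2 kcal/mol, a gap of 0.6 kcal/mol, inside the margin.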